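Which bonds change in the step `FC(F)(F)c1ccc([C:7]2=[C:1](Cl)[CH2:4][C:2](=[O:3])[CH2:5]2)cc1>>[O+:3]#[C-:2].FC(F)(F)c1ccc([C:7]([C:1](Cl)=[CH2:4])=[CH2:5])cc1`, and what barrier does the calculation give for it?

The bonds to break are C4-C2 and C5-C2. No pair of atoms that is unbonded in the reactant becomes bonded, so what has to be made is new bond order: C4-C1 rises to a double bond, C7-C5 rises to a double bond, and C1-C7 drops to a single bond. C2-O3, a double bond in the reactant, is drawn as a triple bond in the small product. The step drawn here, read from left to right, is a cheletropic loss of carbon monoxide from a cyclic ketone to a diene.

The reactant is a cyclopentenone, a five-membered ring of C7, C1, C4, C2 and C5. C2 is the ketone carbon, with O3 as its carbonyl oxygen, and it stands between the methylene carbons C4 and C5, which bear two hydrogens each. The ring double bond joins C7 and C1, across the ring from C2. C1 carries a chlorine atom. C7 carries a phenyl ring with a trifluoromethyl group in the para position. C4 is bonded to C1 and to C2, and C5 is bonded to C7 and to C2. Both bonds that break end at C2, so C2 departs with O3 as a molecule of two atoms, and the five-membered ring is gone.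

The products are carbon monoxide, drawn with a positive charge on O3 and a negative charge on C2, and an open-chain diene. In the diene, C4 and C5 are terminal methylene ends, and C1 with its chlorine and C7 with its aryl group form the chain between them.

Geometries from B3LYP-D3(BJ)/def2-SVP; on them electronic energies in the gas phase, barriers from the reactant at its lowest located minimum. This step's barrier reads 56.9 kcal/mol at B3LYP-D3(BJ)/def2-SVP and 53.0 kcal/mol at B3LYP-D3(BJ)/def2-TZVP, a move by -3.9 kcal/mol. For that change the class's median is -3.5 kcal/mol over 378 steps computed alike; eight of ten lie between -4.0 kcal/mol and -2.7 kcal/mol; this step lies inside that span. What to allow for on a next step of this class computed alike: 0.8 kcal/mol around the barrier at B3LYP-D3(BJ)/def2-SVP with the class's median added, as in eight of ten or more of these steps. For this step too the sum came within the allowance: 53.4 kcal/mol, 0.4 kcal/mol from its barrier at B3LYP-D3(BJ)/def2-TZVP.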